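The forecaster thought first of a formal addition of two double bonds across one another, closing a ring of four atoms. The drawn structures show what must happen. In `O[CH:8]=[O:7].[H]/[N:2]=[C:5](/C)N>>C[C@@:5]1(N)[O:7][C@@H:8](O)[NH:2]1` two new bonds appear: N2-C8 forms and C5-O7 forms. The carbon-oxygen double bond of the one molecule and the carbon-nitrogen double bond of the other are drawn single in the product `C[C@:5]1(N)[NH:2][C@H:8](O)[O:7]1`. To fix the names, partner A is `[O:7]=[CH:8]O`, which bears O7 and C8, and partner B is `[H]/[N:2]=[C:5](/C)N`, which bears N2 and C5.

The forecaster reasoned that the lone pair on N2 should make it the best nucleophilic site, and that C8 should be the best electrophilic site. It reasoned that their approach would drive the step, so that N2-C8 should be short at the saddle point. To the forecaster, O7 was only a weak nucleophile, and C5 would become electrophilic only as N2 gave electron density to C8. It therefore expected C5-O7 to remain long at the saddle point. On the barrier, the forecaster argued that a small ring, two sacrificed double bonds and a medium unable to support growing charge separation should make the climb costly. The forecaster held that both new bonds would have to be substantially made before the descent, and it concluded that the transition state would be late.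

The geometry comes first. The calculation locates a saddle point in which the reacting atoms form a ring of four, with 1.55 Å for N2-C8 and 2.16 Å for C5-O7 at the transition state. At the far end the calculation gives an N2-C8 distance of 1.44 Å at the product end of the path and a C5-O7 distance of 1.46 Å. The saddle point carries a single imaginary frequency of 461i cm-1, and of the stretching of the two forming bonds in the imaginary mode, C5-O7 makes up 82%.

How far has each bond come? For this question charges are IAO charges and bond orders are Wiberg bond orders in the IAO basis, at B3LYP-D3(BJ)/def2-SVP. By that count the bond order of N2-C8 at the transition state, 0.81, is larger than that of C5-O7, 0.20. Expressed as progress, N2-C8 stands at 80% of its change in bond order at the transition state, while C5-O7 stands at 23% of its change in bond order. The calculation finds that on average the two forming bonds stand at 51% of their change in bond order. As for the course of the whole step, along the path the bonds change in one stage, and along the path C5-O7 lags behind N2-C8. The charges show where the electron density goes: the calculation gives -0.46 e on O7 at the reactant end of the path and -0.72 e on O7 at the transition state. For the amidine carbon it gives 0.29 e on C5 at the reactant end of the path and 0.42 e on C5 at the transition state.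

The energies need a convention: what follows is electronic energy at M06-2X/def2-TZVP on geometries from B3LYP-D3(BJ)/def2-SVP in the gas phase wherever nothing else is named, with each barrier counted from the complex of the two partners. The calculation gives a 39.8 kcal/mol barrier in electronic energy above the complex of the two partners at M06-2X/def2-TZVP//B3LYP-D3(BJ)/def2-SVP in the gas phase. For the step as a whole the calculation gives a reaction energy of 16.9 kcal/mol in electronic energy between the minima at the two ends of the path at M06-2X/def2-TZVP//B3LYP-D3(BJ)/def2-SVP in the gas phase.

The verdicts can now be taken item by item. On the nitrogen-carbon contact, the blind forecast of 1.66 Å for N2-C8 at the transition state came out 0.11 Å too long, which counts as a hit. On the carbon-oxygen contact, the forecast of 2.02 Å for C5-O7 came out 0.14 Å too short, which counts as a hit. On the height of the climb, the blind forecast of 33.0 kcal/mol for the barrier in electronic energy above the complex of the two partners at M06-2X/def2-TZVP//B3LYP-D3(BJ)/def2-SVP in the gas phase came out 6.8 kcal/mol too low. On the place of the saddle point along the path, the blind forecast that the transition state would be late does not hold: the saddle point is central.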